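`C/[C:9](O)=[CH:1]\[CH:5]=[O:6]`

Four atoms carry everything that happens here: C9, C1, C5 and O6, and at the saddle point the reacting atoms form a ring of four. The starting material is `C/[C:9](O)=[CH:1]\[CH:5]=[O:6]`, an open chain. C9 bears a methyl group and a hydroxyl group and is double-bonded to C1. C1 is joined by a single bond to C5, the aldehyde carbon, and C5 is double-bonded to O6. The product is `C[C@@:9]1(O)[O:6][CH:5]=[CH:1]1`, in which O6 has become a ring oxygen attached to C9.

Reading one drawing against the other, the changes are easy to list. C9-O6 forms, and that is the only new bond. C9-C1 drops to a single bond. C5-C1 rises to a double bond. C5-O6 drops to a single bond. Nothing breaks outright; the chain simply closes on itself, end to end, and the double bonds shift by one position. C9 ends up with four different neighbours: the methyl group, the hydroxyl group, O6 and C1.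

For somebody who wants to know whether such a closure is within reach, the questions are plain. How high is the barrier? What does the closed product cost against the open chain? And how does the answer depend on the level chosen for the energy? The saddle point and the minima on both sides of it were optimised at B3LYP-D3(BJ)/def2-SVP, and every other level is a single point on those structures.

A word on bookkeeping comes ahead of the energies: unless something else is named, an energy here is an electronic energy at B3LYP-D3(BJ)/def2-SVP in the gas phase, and a barrier is counted from the minimum at the reactant end of the path.

For the closure the calculation finds a 43.8 kcal/mol barrier in electronic energy above the minimum at the reactant end of the path at B3LYP-D3(BJ)/def2-SVP in the gas phase. The ring-closed product comes with a 32.1 kcal/mol reaction energy in electronic energy between the minima at the two ends of the path at B3LYP-D3(BJ)/def2-SVP in the gas phase.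

What does the dispersion term contribute? Leaving it out gives a 44.1 kcal/mol barrier in electronic energy above the minimum at the reactant end of the path at B3LYP/def2-SVP//B3LYP-D3(BJ)/def2-SVP in the gas phase, and a 31.9 kcal/mol reaction energy in electronic energy between the minima at the two ends of the path at B3LYP/def2-SVP//B3LYP-D3(BJ)/def2-SVP in the gas phase. Put as a shift, at B3LYP-D3(BJ)/def2-SVP, in electronic energy, the D3(BJ) dispersion term moves the barrier, counted from the minimum at the reactant end of the path, by 0.2 kcal/mol, which counts as about the same.

The remaining level has another name in both parts. There the closure shows a 40.6 kcal/mol barrier in electronic energy above the minimum at the reactant end of the path at ωB97M-V/def2-TZVP//B3LYP-D3(BJ)/def2-SVP in the gas phase. For the product the same level yields a 25.5 kcal/mol reaction energy in electronic energy between the minima at the two ends of the path at ωB97M-V/def2-TZVP//B3LYP-D3(BJ)/def2-SVP in the gas phase. As for the barrier, going from B3LYP-D3(BJ)/def2-SVP to ωB97M-V/def2-TZVP//B3LYP-D3(BJ)/def2-SVP, in electronic energy in the gas phase, lowers the barrier, counted from the minimum at the reactant end of the path, by 3.2 kcal/mol.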